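`C[C:9]([O:7][C@H:5](c1ccccc1F)[CH:3]=[CH2:8])=[CH2:4]`

In the left-hand structure, C5 carries the fluorophenyl ring, the ether oxygen O7 and the vinyl group through C3, which ends in the methylene carbon C8. The fluorine sits ortho on that ring. On the other side of O7, C9 carries a methyl group and is double-bonded to the methylene end C4. Read in order, C4, C9, O7, C5, C3 and C8 make a chain of six atoms, and its two ends are the carbons that become joined. Drawn in full, the step is `C[C:9]([O:7][C@H:5](c1ccccc1F)[CH:3]=[CH2:8])=[CH2:4]>>C[C:9](=[O:7])[CH2:4][CH2:8]/[CH:3]=[CH:5]/c1ccccc1F`. C4-C8 forms and O7-C5 breaks. In the same step, C9-O7 rises to a double bond and C5-C3 rises to a double bond, while C4-C9 drops to a single bond and C3-C8 drops to a single bond. The right-hand structure is a methyl ketone, and the fluorophenyl ring now stands on an alkene carbon.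

The step drawn here, read from left to right, is a Claisen-type [3,3]-sigmatropic rearrangement of an allyl vinyl or allyl aryl ether, sulfide or amine.

This path runs through a boat: at the saddle point, the six atoms of the ring in which the bonds form and break lie roughly as in the boat form of cyclohexane.

The forecaster reasoned that the boat shape would push the barrier up. It expected the aryl group on C5 and the methyl group on C9 to help the step. It thought the boat cost would largely cancel that help. The forecaster reasoned that the aryl group and the pull toward the carbonyl would weaken O7-C5, so that bond should change before C4-C8. The forecaster expected a central transition state: the pull toward the carbonyl should draw it early, and the boat shape should keep it near the middle. It reasoned that a concerted step with no intermediate would give a path of one stage.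

For the energies that come next, unless something else is named, barriers are counted from the minimum at the reactant end of the path and given in electronic energy, in the gas phase, at B3LYP-D3(BJ)/def2-SVP. Bond orders are Wiberg bond orders in the IAO basis.

Look at C4-C8 and O7-C5: the point at 23% of the stretch of the path in which the bonds change has an electronic energy at B3LYP-D3(BJ)/def2-SVP in the gas phase of 22.4 kcal/mol above the minimum at the reactant end of the path, with 2.75 Å for C4-C8 (bond order 0.08), 1.75 Å for O7-C5 (0.63).

Where does the transition state lie? The transition state is reached at 40% of the stretch of the path in which the bonds change.

The climb to it comes out as a 33.0 kcal/mol barrier above the minimum at the reactant end of the path, in electronic energy at ωB97M-V/def2-TZVP//B3LYP-D3(BJ)/def2-SVP in the gas phase. On the path's own energies the climb is a 25.6 kcal/mol barrier above the minimum at the reactant end of the path, in electronic energy at B3LYP-D3(BJ)/def2-SVP in the gas phase. The blind forecast of 31.0 kcal/mol for the barrier in electronic energy above the minimum at the reactant end of the path at B3LYP-D3(BJ)/def2-SVP in the gas phase was 5.4 kcal/mol too high.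

How far have the two bonds moved at that saddle point? The blind forecast that the transition state would be central holds: at the transition state the two forming and breaking bonds stand, on average, at 41% of their change in bond order; under 40% counts as early and over 60% as late, so it is central; the per cent of the stretch measures something else, the place on the way.

Do C4-C8 and O7-C5 change together or one after the other? The blind forecast that O7-C5 would change before C4-C8 along the path holds: along the path O7-C5 changes before C4-C8. O7-C5 reaches half of its change at 34% of the stretch of the path in which the bonds change; C4-C8 reaches half of its change at 62% of that stretch.

How many stages does the path have? The blind forecast that the path would run in one stage holds: the path has a single stage.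

Now C4-C8 and O7-C5 once more: the point at 73% of the stretch of the path in which the bonds change has an electronic energy at B3LYP-D3(BJ)/def2-SVP in the gas phase of 14.5 kcal/mol above the minimum at the reactant end of the path, with 2.11 Å for C4-C8 (bond order 0.66), 2.30 Å for O7-C5 (0.09).

The point at 73% of that stretch is not the path's end: its energy stands 37.9 kcal/mol above the minimum at the product end of the path. The full step comes to a -23.4 kcal/mol reaction energy between the minima at the two ends of the path, in electronic energy at B3LYP-D3(BJ)/def2-SVP in the gas phase.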